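The bonds at stake are read from `O=C1CC[N+:4](=[CH2:7])[N-:8]1.C/[CH:6]=[CH:1]\[N+](=O)[O-]>>C[C@H:6]1[CH2:7][N:4]2CCC(=O)[N:8]2[C@H:1]1[N+](=O)[O-]`. C7-C6 forms and N8-C1 forms. C7-N4 drops to a single bond and C6-C1 drops to a single bond. No bond breaks in the drawing.

As drawn, from left to right, this step is a 1,3-dipolar cycloaddition of an azomethine imine to an alkene.

Which atoms end up in the new ring? C7 is the methylene carbon on N4, C6 bears the methyl group and C1 bears the nitro group. In the product, N4, N8, C1, C6 and C7 make up a new five-membered ring, beside the five-membered ring already present, which holds the carbonyl group.

Which structures carry the energies? The saddle point has the exo shape, with the nitro group as the reference group. It and the minima on both sides were optimised at B3LYP-D3(BJ)/def2-SVP. The other levels in this text are single points on those structures.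

How far does the barrier of this one saddle point shift from level to level? Throughout, unless something else is named, barriers are counted from the separated molecules and given in electronic energy, in the gas phase, at B3LYP-D3(BJ)/def2-SVP.

What happens when the basis set stays and the energy method changes? For one such change, going from B3LYP-D3(BJ)/def2-SVP to PBE0-D3(BJ)/def2-SVP//B3LYP-D3(BJ)/def2-SVP, in electronic energy in the gas phase, lowers the barrier, counted from the separated molecules, by 1.9 kcal/mol. For a second one, going from B3LYP-D3(BJ)/def2-SVP to ωB97X-D/def2-SVP//B3LYP-D3(BJ)/def2-SVP, in electronic energy in the gas phase, raises the barrier, counted from the separated molecules, by 2.0 kcal/mol.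

And when functional and basis set change at once? In the calculation, going from B3LYP-D3(BJ)/def2-SVP to ωB97X-D/6-311+G(d,p)//B3LYP-D3(BJ)/def2-SVP, in electronic energy in the gas phase, raises the barrier, counted from the separated molecules, by 4.5 kcal/mol. One more level with both changed remains, and here going from B3LYP-D3(BJ)/def2-SVP to M06-2X/6-31G(d)//B3LYP-D3(BJ)/def2-SVP, in electronic energy in the gas phase, raises the barrier, counted from the separated molecules, by 1.5 kcal/mol.

Where, then, does each level put the barrier itself? The optimised structures start the series with a barrier that comes to 4.1 kcal/mol above the separated molecules, in electronic energy at B3LYP-D3(BJ)/def2-SVP in the gas phase. The same order of levels continues with a barrier that comes to 2.2 kcal/mol above the separated molecules, in electronic energy at PBE0-D3(BJ)/def2-SVP//B3LYP-D3(BJ)/def2-SVP in the gas phase. Next comes a barrier that comes to 6.1 kcal/mol above the separated molecules, in electronic energy at ωB97X-D/def2-SVP//B3LYP-D3(BJ)/def2-SVP in the gas phase. The step then shows a barrier that comes to 8.6 kcal/mol above the separated molecules, in electronic energy at ωB97X-D/6-311+G(d,p)//B3LYP-D3(BJ)/def2-SVP in the gas phase. The series closes with a barrier that comes to 5.6 kcal/mol above the separated molecules, in electronic energy at M06-2X/6-31G(d)//B3LYP-D3(BJ)/def2-SVP in the gas phase.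

How does the product stand against the two reactants at each level? The series opens with a reaction energy of -46.3 kcal/mol between the separate, relaxed molecules of the two sides, in electronic energy at B3LYP-D3(BJ)/def2-SVP in the gas phase. In the same order, the calculation has a reaction energy of -55.2 kcal/mol between the separate, relaxed molecules of the two sides, in electronic energy at PBE0-D3(BJ)/def2-SVP//B3LYP-D3(BJ)/def2-SVP in the gas phase. Next comes a reaction energy of -55.6 kcal/mol between the separate, relaxed molecules of the two sides, in electronic energy at ωB97X-D/def2-SVP//B3LYP-D3(BJ)/def2-SVP in the gas phase. The product then stands at a reaction energy of -49.3 kcal/mol between the separate, relaxed molecules of the two sides, in electronic energy at ωB97X-D/6-311+G(d,p)//B3LYP-D3(BJ)/def2-SVP in the gas phase. The final single point yields a reaction energy of -52.7 kcal/mol between the separate, relaxed molecules of the two sides, in electronic energy at M06-2X/6-31G(d)//B3LYP-D3(BJ)/def2-SVP in the gas phase.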